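An acetyl group on an oxygen and a furan ring on an imine nitrogen are the groups to look at in this drawing: `C[C:1](=O)[O:5]/[C:4](C)=[CH:7]\[C:9](C)=[N:3]\c1ccoc1>>C[C:1](=O)[N:3](c1ccoc1)/[C:9](C)=[CH:7]\[C:4](C)=[O:5]`. The step drawn here, read from left to right, is a 1,5-shift of an acyl group from oxygen to nitrogen.

On the left stands an enol ester that also carries an imine. Its acetyl carbon C1 bears a methyl group and a carbonyl oxygen, and its third bond goes to O5. O5 is the enol oxygen, attached to C4, and C4 bears a methyl group and a double bond to C7. C7 carries one hydrogen and is joined to C9, the imine carbon, which has a methyl group of its own and a double bond to N3. N3 carries the furan ring, attached through a ring carbon that has no bond to the ring oxygen. O5 and N3 are the two ends of a chain of five atoms, running through C4, C7 and C9.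

On the right stands an enamide that also carries a ketone. N3 has three carbon partners: C1, C9 and the furan ring carbon. C9 is the nitrogen-bearing end of a double bond to C7, and C4 is a ketone carbon with O5 as its carbonyl oxygen.

Between the two sides, N3-C1 forms and O5-C1 breaks. Along the chain, C4-O5 rises to a double bond, C7-C4 drops to a single bond, C9-C7 rises to a double bond and N3-C9 drops to a single bond.

The two levels differ in how the energy is computed, not in the structures: the geometries are those of B3LYP-D3(BJ)/def2-SVP; reaction energies are differences between the reactant and the product, each at its lowest located minimum; all energies are electronic energies in the gas phase. At B3LYP-D3(BJ)/def2-SVP this step's reaction energy is -7.7 kcal/mol; at ωB97M-V/def2-TZVP it is -8.3 kcal/mol: a shift of -0.6 kcal/mol. For this class (156 counted steps), the shift has a median of +2.6 kcal/mol, eight of ten from +0.7 kcal/mol to +3.4 kcal/mol; among those counted, this step lies under that span. For a further step in this class, add 2.6 kcal/mol to the value at B3LYP-D3(BJ)/def2-SVP, and the result estimates that step's reaction energy at ωB97M-V/def2-TZVP, usually to within 1.9 kcal/mol (how far that span reaches from its median); that margin is on the change of level alone. This step by the rule: -7.7 kcal/mol plus 2.6 kcal/mol comes to -5.1 kcal/mol, against -8.3 kcal/mol at ωB97M-V/def2-TZVP, 3.2 kcal/mol away, outside the margin.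

How often such an estimate holds was counted on some computed cases of the class; for further cases it may hold less often.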